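Let us put the step on the board and read it from left to right: `C[N:7]=[N+:4]=[N-:3].C[C:8]#[C:6]c1ncco1>>C[n:7]1[n:4][n:3][c:6](-c2ncco2)[c:8]1C`.

On first sight of these structures the forecaster thought that the oxazole ring on C6 would pull on the triple bond and leave C6 as the electrophilic end of the alkyne, which is a mistake, since such a pull makes the far carbon, C8, the electrophilic end. Before you follow that thought any further, pin down what you are looking at. As drawn, from left to right, this step is a 1,3-dipolar cycloaddition of an azide to an alkyne. Partner A is `C[N:7]=[N+:4]=[N-:3]`, which bears N3, N4 and N7, and partner B is `C[C:8]#[C:6]c1ncco1`, which bears C6 and C8.

Now walk along the labels with me. What does partner A look like? It is a chain of three nitrogens: N7 carries the methyl group and is double-bonded to N4, N4 has the formal plus charge, and N3 at the far end has the formal minus charge. And partner B? C6 and C8 are joined by the triple bond, C8 carries a methyl group, and C6 is attached to the oxazole ring through the ring carbon between the ring oxygen and the ring nitrogen. That ring stays as drawn on both sides of the arrow. Which bonds must form? N7-C8 and N3-C6 form. The three nitrogens and the two alkyne carbons then close into a new ring of five atoms, with methyl groups on the neighbours N7 and C8.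

Back to the forecaster. What would an electrophilic C6 mean for the two new bonds? The forecaster mistook N3 for the nucleophilic end of the azide, which is in fact the substituted nitrogen, N7. From these two mistaken premises it argued that N3 and C6 would make an electronically matched pair and that N3-C6 should therefore be the shorter bond at the transition state. It reasoned that the methyl group on C8 would be mildly donating. N7-C8 would join a substituted nitrogen to a methyl-bearing carbon and should stay the longer bond.

How high would the barrier be? The forecaster judged that the oxazole ring would give the alkyne some activation. It reasoned that an internal alkyne with a methyl group would still react slowly when heated. And where on the path would the transition state lie? The forecaster pictured forming bonds that would still be long and a triple bond that would be only partly bent. It concluded that the transition state should be early.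

Now we turn to the calculation, where the level is ωB97M-V/def2-TZVP//B3LYP-D3(BJ)/def2-SVP in the gas phase, the energies are given in electronic energy and a barrier is counted from the complex of the two partners, unless something else is named. How high is the climb? Level after level on the same structures (the saddle point and the minima on both sides, from B3LYP-D3(BJ)/def2-SVP), the barrier in electronic energy above the complex of the two partners in the gas phase reads 21.7 kcal/mol at B3LYP-D3(BJ)/def2-SVP, 23.5 kcal/mol at B3LYP-D3(BJ)/def2-TZVP, 26.9 kcal/mol at M06-2X/def2-TZVP, 26.8 kcal/mol at ωB97X-D/def2-TZVP and 24.7 kcal/mol at ωB97M-V/def2-TZVP. The blind forecast of 27.0 kcal/mol for the barrier in electronic energy above the complex of the two partners at ωB97M-V/def2-TZVP//B3LYP-D3(BJ)/def2-SVP in the gas phase lies 2.3 kcal/mol over the calculated value.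

What lies at the other end of the path? The calculation finds a -73.8 kcal/mol reaction energy in electronic energy between the minima at the two ends of the path at ωB97M-V/def2-TZVP//B3LYP-D3(BJ)/def2-SVP in the gas phase.

Next, the frontier orbitals. The computed values place the HOMO of partner A at -7.0 eV at B3LYP-D3(BJ)/def2-SVP and the LUMO of partner A at -0.8 eV at B3LYP-D3(BJ)/def2-SVP. For the alkyne they come out as the HOMO of partner B at -6.4 eV at B3LYP-D3(BJ)/def2-SVP and the LUMO of partner B at -1.0 eV at B3LYP-D3(BJ)/def2-SVP. Which pair of orbitals lies closer? The gap from the HOMO of partner A to the LUMO of partner B at B3LYP-D3(BJ)/def2-SVP, 6.0 eV, is larger than the gap from the HOMO of partner B to the LUMO of partner A at B3LYP-D3(BJ)/def2-SVP, 5.7 eV.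

Now the saddle point itself. Start with the bond from the end nitrogen to the ring-bearing carbon: the optimised structure has N3-C6 measuring 2.23 Å at the transition state. The forecast of 2.15 Å for N3-C6 is 0.08 Å shorter than the calculated value and counts as a hit. On the methyl-bearing side of the new ring you find N7-C8 measuring 2.20 Å. The forecast of 2.30 Å for N7-C8 is 0.10 Å longer than the calculated value and counts as a hit. Where do these two bonds end up? The ring in the product carries N7-C8 measuring 1.36 Å at the product end of the path and N3-C6 measuring 1.37 Å.

For the next question you need a measure, and here the charges are IAO charges and the bond orders are of Wiberg's kind, in the IAO basis, at B3LYP-D3(BJ)/def2-SVP. What do the new bonds look like in those terms? The bond order of N7-C8 at the transition state, 0.27, and that of N3-C6, 0.27, are about the same. Look along the nitrogen chain and the alkyne as well: the saddle point has a bond order of 1.46 for N7-N4 at the transition state, a bond order of 2.15 for N4-N3 and a bond order of 2.40 for C8-C6. How do the two new bonds stand to each other? At the transition state, N7-C8 and N3-C6 are about equally far along, and the calculation assigns this structure a synchronicity of 0.99 at the transition state. Over the whole path, the path has a single stage, and along the path N3-C6 and N7-C8 change together.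

Where, then, does the saddle point stand on the path? On average the two forming bonds stand at 21% of their change in bond order at the transition state. The blind forecast that the transition state would be early holds: the transition state is early.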